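The forecaster could see the drawn structures, the bonds that change, and the level and medium of the calculation, and it could see no number from that calculation. The reaction on the page is `CC(C)[CH:8]=[C:9]=O.COC(=O)OC[CH:5]=[O:4]>>COC(=O)OC[C@@H:5]1[C@H:8](C(C)C)[C:9](=O)[O:4]1`. The step drawn here, read from left to right, is a [2+2] cycloaddition of a ketene with a carbonyl compound to a beta-lactone. Partner A is `CC(C)[CH:8]=[C:9]=O`, which bears C8 and C9, and partner B is `COC(=O)OC[CH:5]=[O:4]`, which bears O4 and C5. Two bonds form, C8-C5 and C9-O4. In the same step C8-C9 drops to a single bond and C5-O4 drops to a single bond. The product carries a four-membered ring. C8 bears the isopropyl group, and C5 bears the methylene group that holds the carbonate. C9 keeps its other oxygen as a carbonyl.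

From these structures the forecaster reasoned that C9 would be the most electrophilic site of the system. It argued that the lone pairs on O4 could engage that carbon directly. It expected C9-O4 to be short at the transition state, and it thought that C8-C5 would still be long. The forecaster guessed a figure for each of those two distances. The forecaster reasoned that distorting both partners would cost energy, and it thought that losing the cumulene conjugation and the orthogonal approach would cost energy as well. It guessed a figure for the barrier from these costs. The forecaster reasoned that one bond would be fairly far along while the other would only be beginning, and it concluded that the transition state would be central overall.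

Now to the computed structures and their energies. What follows is electronic energy at ωB97M-V/def2-TZVP on geometries from B3LYP-D3(BJ)/def2-SVP in the gas phase wherever nothing else is named, with each barrier counted from the separated molecules. The height of the step is what a chemist asks about first. Keeping the structures of the saddle point and of the minima on both sides as B3LYP-D3(BJ)/def2-SVP gave them, the barrier in electronic energy above the separated molecules in the gas phase is 18.0 kcal/mol at B3LYP-D3(BJ)/def2-SVP, 23.0 kcal/mol at B3LYP/6-31G(d), 18.3 kcal/mol at PBE0-D3(BJ)/def2-TZVP, 21.5 kcal/mol at ωB97X-D/def2-SVP and 21.8 kcal/mol at ωB97M-V/def2-TZVP. The blind forecast of 31.0 kcal/mol for the barrier in electronic energy above the separated molecules at ωB97M-V/def2-TZVP//B3LYP-D3(BJ)/def2-SVP in the gas phase was 9.2 kcal/mol too high.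

Next, the cost of the climb can be split between the two molecules. The 17.2 kcal/mol of electronic energy to distort partner A, the 9.1 kcal/mol of electronic energy to distort partner B and the electronic interaction energy of -8.3 kcal/mol between them add up to the barrier of 18.0 kcal/mol in electronic energy above the separated molecules at B3LYP-D3(BJ)/def2-SVP in the gas phase. The step from end to end comes out with a reaction energy of -34.7 kcal/mol in electronic energy between the separate, relaxed molecules of the two sides at ωB97M-V/def2-TZVP//B3LYP-D3(BJ)/def2-SVP in the gas phase. On the orbital side, the gap from the HOMO of partner B to the LUMO of partner A at B3LYP-D3(BJ)/def2-SVP, 6.3 eV, is larger than the gap from the HOMO of partner A to the LUMO of partner B at B3LYP-D3(BJ)/def2-SVP, 5.2 eV.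

Then the saddle point itself, and where the new bonds stand in it. The optimised structure has C8-C5 at 2.18 Å at the transition state. The forecast of 2.25 Å for C8-C5 was 0.07 Å too long, which counts as a hit. For the other new bond, the same structure has C9-O4 at 1.92 Å. The forecast of 1.85 Å for C9-O4 was 0.07 Å too short, which counts as a hit. The finished ring has C8-C5 at 1.55 Å at the product end of the path and C9-O4 at 1.37 Å.

How far have the bonds come at the saddle point? By bond order is meant the Wiberg bond order in the IAO basis, by charge the IAO charge, at B3LYP-D3(BJ)/def2-SVP. By that count the structure shows a C8-C5 bond order of 0.35 at the transition state and a C9-O4 bond order of 0.34. The old double bonds stand at a C8-C9 bond order of 1.37 and a C5-O4 bond order of 1.40. Between the two molecules, partner A has given up 0.11 e of charge at the transition state, and partner B has taken up 0.11 e of charge at the transition state. Along the path the bonds change in one stage. In terms of change, C8-C5 has made 35% of its change in bond order at the transition state, and C9-O4 has made 33% of its change in bond order. C8-C5 and C9-O4 are about equally far along at the transition state, with a synchronicity of 0.96 at the transition state. They are thus more evenly advanced than in the forecaster's guess that one would be fairly far along and the other only beginning. The two forming bonds have made 34% of their change in bond order on average at the transition state. On the position of the saddle point along the path, the blind forecast that the transition state would be central does not hold: the saddle point is early.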